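`CC(=O)c1ccc(/[C:7](=[CH:5]/[CH:6]=[CH2:8])[CH:2]=[CH2:3])cc1>>CC(=O)c1ccc([C:7]2=[CH:2][CH2:3][CH2:8][CH:6]=[CH:5]2)cc1`

`FC(F)(F)O/[C:7](=[CH:5]/[CH:6]=[CH2:8])[CH:2]=[CH2:3]>>FC(F)(F)O[C:7]1=[CH:2][CH2:3][CH2:8][CH:6]=[CH:5]1`

The two reactions shown share their class: either one, taken from left to right as drawn, is a 6 pi electrocyclic ring closure.

The single change between the two structures is the group on C7. The 4-acetylphenyl member carries a benzene ring there, with an acetyl group on the ring carbon opposite the point of attachment. The trifluoromethoxy member carries an oxygen there, and that oxygen bears a trifluoromethyl group.

On the left of each reaction stands an open chain of six carbons, running C3, C2, C7, C5, C6, C8, with three double bonds alternating with single bonds. On the right of each stands a six-membered ring with two double bonds, carrying the same group.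

The right-hand side has one bond that the left-hand side lacks: C8-C3 forms and closes the ring, joining the two ends of the chain. C2-C3 drops to a single bond, C5-C7 drops to a single bond, and C8-C6 drops to a single bond. C7-C2 rises to a double bond, and C6-C5 rises to a double bond. Every pair of atoms linked on the left is still linked on the right, so no bond is gone outright.

On each side the group sits directly on C7, an atom whose bonds change, as C5-C7 and C7-C2 both start there. The new bond C8-C3 is one atom removed from C7, with C2 standing between C7 and C3.

For both members the reaction energy is taken between the reactant and the product, each at its lowest located minimum, right-hand side less left-hand side; the reaction energies compared come from the single level B3LYP-D3(BJ)/def2-SVP, for the gas phase; lower means further towards the negative; at 1.0 kcal/mol or less apart, two reaction energies are too close to call; the structures of reactants and products were optimised once, at B3LYP-D3(BJ)/def2-SVP, and their harmonic frequencies come from that level too; each free energy is that of ideal gases at 1 atm and 298.15 K.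

The 4-acetylphenyl member has a reaction energy of -18.8 kcal/mol in electronic energy, the trifluoromethoxy member one of -17.2 kcal/mol: a difference of 1.6 kcal/mol, and the 4-acetylphenyl member lies lower.

In free energy, -15.7 kcal/mol is computed as the reaction energy of the 4-acetylphenyl member, -14.3 kcal/mol as that of the trifluoromethoxy member, so that the 4-acetylphenyl member lies 1.4 kcal/mol lower.

The trifluoromethoxy member's reaction energy less the 4-acetylphenyl member's equals the energy of an exchange on paper, in which the trifluoromethoxy member's reaction runs forwards and the 4-acetylphenyl member's backwards.

The step from electronic energy to free energy changes the reaction energy of the 4-acetylphenyl member by +3.1 kcal/mol and that of the trifluoromethoxy member by +2.9 kcal/mol; the difference reads +1.6 kcal/mol in electronic energy and +1.4 kcal/mol in free energy and so changes by 0.2 kcal/mol.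

Within the class (146 counted pairs from 97 reactions), a reaction energy shifts by 3.2 kcal/mol in the median, a difference by 0.2 kcal/mol (sizes only); eight in ten differences change by 0.7 kcal/mol at most; of 101 pairs with a lower member in electronic energy, that member is still the lower in free energy in 84, the other one in none, and the call is too close in 17; this pair was itself counted for the class.

For a pair of the class that was not counted, the difference in electronic energy is kept as the estimate in free energy, with 0.7 kcal/mol either way covering eight cases out of ten; in 84 of the 101 ranked pairs the lower member stays the same; single reaction energies are shifted at least twice as much, 3.2 kcal/mol against 0.2 kcal/mol in the median; the 0.7 kcal/mol reflects how the differences scatter, not how accurate the harmonic treatment is.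

Held against that rule, this pair's difference changes by 0.2 kcal/mol, within the rule's 0.7 kcal/mol; the 4-acetylphenyl member stays the lower member, in electronic energy and in free energy.

How often such an estimate holds was counted on some computed cases of the class; for further cases it may hold less often.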